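`N#C[C:3]1=[C:4](C#N)[C@@:11]2(C3OCCO3)[CH:1]=[CH:2][C@@H:6]1[CH2:10][CH2:9]2`

Bridgehead C11 carries a dioxolane ring through that ring's acetal carbon, bridgehead C6 carries a hydrogen, and the alkene carbons C3 and C4 each carry a cyano group in the step as drawn: `N#C[C:3]1=[C:4](C#N)[C@@:11]2(C3OCCO3)[CH:1]=[CH:2][C@@H:6]1[CH2:10][CH2:9]2>>N#C[c:3]1[c:4](C#N)[c:11](C2OCCO2)[cH:1][cH:2][cH:6]1.[CH2:10]=[CH2:9]`.

The step drawn here, read from left to right, is a retro-Diels-Alder loss of an alkene from a bicyclooctadiene to an arene.

Left side, one molecule: three two-carbon bridges span C11 and C6, namely the C4-C3 alkene bridge, the C1-C2 alkene bridge and the saturated C9-C10 bridge of two methylene groups. Right side, two molecules: the arene, with its ring built from C3, C4, C11, C1, C2 and C6, and ethene, made of C10 and C9. Two bonds break, C11-C9 and C6-C10, and no pair of atoms unbonded on the left is joined on the right. C10-C9 rises to a double bond in ethene. C11-C4, C11-C1, C3-C6 and C6-C2, drawn single on the left, gain double-bond character as arene ring bonds. C4-C3 and C2-C1, drawn double on the left, are arene ring bonds on the right. On the arene, the substituents occupy three adjacent ring positions: cyano groups on C3 and C4, the dioxolane ring on C11. C1, C2 and C6 each carry a hydrogen there.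

Each reaction energy is the difference between the separate, relaxed molecules of the two sides: what the product side has, less what the reactant side has; in this class one molecule becomes two; energies, geometries and harmonic frequencies alike come from B3LYP-D3(BJ)/def2-SVP, gas phase. The electronic reaction energy of this step, 5.4 kcal/mol, becomes 1.0 kcal/mol with zero-point energy: the correction amounts to -4.4 kcal/mol. Every vibration keeps some energy even at absolute zero, its zero-point energy; where one molecule splits, some of its vibrations turn into translation and rotation of the two parts, which takes from the product side's zero-point energy. Over all 8,144 computed steps in which one molecule becomes two, whatever their class, none larger than 24 non-hydrogen atoms, the corrections have their median at -3.8 kcal/mol; -5.0 kcal/mol to -2.4 kcal/mol holds four in five; so a step of no known class is estimated by its electronic reaction energy less 3.8 kcal/mol, with 1.4 kcal/mol as the margin. Within the class, over 149 counted steps, the correction has its median at -4.4 kcal/mol; -4.9 kcal/mol to -3.6 kcal/mol holds four of five; this step lies inside that range. The finer rule puts the reaction energy with zero-point energy of a further step of the class at its electronic reaction energy less 4.4 kcal/mol, margin 0.8 kcal/mol, that range's farthest reach from its median; the two margins come from how far the corrections scatter; the error of the level itself is in neither. On this step the coarser rule gives 1.6 kcal/mol against 1.0 kcal/mol computed: 0.6 kcal/mol apart, inside the coarser rule's margin of 1.4 kcal/mol. The class's rule on this step: 5.4 kcal/mol less 4.4 kcal/mol gives 1.0 kcal/mol, which is the computed value to the tenth; here the class's rule comes nearer.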